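Question: for the cycloaddition `CC[c:8]1o[cH:1][cH:4][cH:6]1.NC(=O)[CH:9]=[CH2:3]>>CC[C@:8]12O[C@H:1]([CH:4]=[CH:6]1)[CH2:3][C@@H:9]2C(N)=O`, how high is the barrier at each of the levels applied to it, and how does each of them stand against the level of the geometry?

Begin with the groups around the reacting atoms. In `CC[c:8]1o[cH:1][cH:4][cH:6]1` the ring is five-membered, with one oxygen and four carbons. C8 and C1 are the two carbons next to that oxygen. C8 bears the ethyl group, while C1 bears only hydrogen. C6 and C4 lie between them on the carbon side of the ring. In `NC(=O)[CH:9]=[CH2:3]` the primary amide group sits on C9, and C3 is the free methylene end of the double bond.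

Reading across to `CC[C@:8]12O[C@H:1]([CH:4]=[CH:6]1)[CH2:3][C@@H:9]2C(N)=O`, two bonds form. C8-C9 forms between the ethyl-bearing carbon and the amide-bearing carbon. C1-C3 forms between the unsubstituted ring carbon and the methylene end. C8-C6 drops to a single bond, C4-C1 drops to a single bond, and C9-C3 drops to a single bond. C6-C4 rises to a double bond. The oxygen stays attached to C8 and C1 and becomes the bridge of the bicyclic product. At the saddle point the reacting atoms form a ring of six atoms, and its shape is endo, with the acrylamide s-cis.

What remains open is energetic. How high is the barrier, what is the reaction energy, and what does each other level make of the same step? A convention comes in here: the level is B3LYP-D3(BJ)/def2-SVP in the gas phase and the energies are given in electronic energy, unless something else is named; a barrier is counted from the separated molecules.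

On the barriers, with the saddle point and the minima on both sides kept as optimised at B3LYP-D3(BJ)/def2-SVP, the barrier in electronic energy above the separated molecules in the gas phase comes to 12.7 kcal/mol at B3LYP-D3(BJ)/def2-SVP, 14.4 kcal/mol at M06-2X/6-311+G(d,p), 12.9 kcal/mol at M06-2X/6-31G(d), 9.2 kcal/mol at PBE0-D3(BJ)/def2-SVP, 16.5 kcal/mol at ωB97M-V/def2-TZVP and 16.6 kcal/mol at ωB97X-D/6-311+G(d,p).

The reaction energies belong in a paragraph of their own. The geometry's own level yields a reaction energy of -11.3 kcal/mol in electronic energy between the separate, relaxed molecules of the two sides at B3LYP-D3(BJ)/def2-SVP in the gas phase. A single point with another hybrid returns a reaction energy of -20.1 kcal/mol in electronic energy between the separate, relaxed molecules of the two sides at PBE0-D3(BJ)/def2-SVP//B3LYP-D3(BJ)/def2-SVP in the gas phase. Next stands a reaction energy of -17.1 kcal/mol in electronic energy between the separate, relaxed molecules of the two sides at M06-2X/6-31G(d)//B3LYP-D3(BJ)/def2-SVP in the gas phase. Beside it stands a reaction energy of -14.0 kcal/mol in electronic energy between the separate, relaxed molecules of the two sides at M06-2X/6-311+G(d,p)//B3LYP-D3(BJ)/def2-SVP in the gas phase. Then comes a reaction energy of -14.6 kcal/mol in electronic energy between the separate, relaxed molecules of the two sides at ωB97X-D/6-311+G(d,p)//B3LYP-D3(BJ)/def2-SVP in the gas phase. The list closes with a reaction energy of -15.0 kcal/mol in electronic energy between the separate, relaxed molecules of the two sides at ωB97M-V/def2-TZVP//B3LYP-D3(BJ)/def2-SVP in the gas phase.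

Now the shifts of the barrier, in that same order of levels. Set against B3LYP-D3(BJ)/def2-SVP, PBE0-D3(BJ)/def2-SVP//B3LYP-D3(BJ)/def2-SVP lowers the barrier, counted from the separated molecules, by 3.5 kcal/mol, both in electronic energy in the gas phase. Set against B3LYP-D3(BJ)/def2-SVP, M06-2X/6-31G(d)//B3LYP-D3(BJ)/def2-SVP moves the barrier, counted from the separated molecules, by 0.2 kcal/mol, which counts as about the same, both in electronic energy in the gas phase. Set against B3LYP-D3(BJ)/def2-SVP, M06-2X/6-311+G(d,p)//B3LYP-D3(BJ)/def2-SVP raises the barrier, counted from the separated molecules, by 1.7 kcal/mol, both in electronic energy in the gas phase. Set against B3LYP-D3(BJ)/def2-SVP, ωB97X-D/6-311+G(d,p)//B3LYP-D3(BJ)/def2-SVP raises the barrier, counted from the separated molecules, by 3.8 kcal/mol, both in electronic energy in the gas phase. Set against B3LYP-D3(BJ)/def2-SVP, ωB97M-V/def2-TZVP//B3LYP-D3(BJ)/def2-SVP raises the barrier, counted from the separated molecules, by 3.8 kcal/mol, both in electronic energy in the gas phase.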